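In `Cl/[CH:2]=[CH:3]/[CH:7]=[CH2:1].O=C1C=C(Cl)C(=O)[CH:9]=[CH:8]1>>O=C1C=C(Cl)C(=O)[C@@H:9]2[C@@H:2](Cl)[CH:3]=[CH:7][CH2:1][C@H:8]12`, C1-C8 and C2-C9 are the bonds that have to form, and the drawing has no bond that has to break. The step drawn here, read from left to right, is a Diels-Alder reaction. The diene `Cl/[CH:2]=[CH:3]/[CH:7]=[CH2:1]` is a chain of four carbons, C2, C3, C7 and C1, with a double bond at each end of the chain. Its end C2 bears a chlorine and a hydrogen, and its other end C1 is a methylene end. The dienophile `O=C1C=C(Cl)C(=O)[CH:9]=[CH:8]1` is a quinone: a six-membered ring with two carbonyl groups. C8 and C9 are ring carbons joined by a double bond, each bearing one hydrogen and each bonded to a carbonyl carbon. The chlorine of this molecule stands on the ring's other double bond, next to the carbonyl carbon that is bonded to C9. C1-C7 drops to a single bond, C3-C2 drops to a single bond, and C8-C9 drops to a single bond, while C7-C3 rises to a double bond. The product carries a new six-membered carbon ring, fused to the quinone ring at C8 and C9. In that ring C1 is a methylene group and C2 bears the chlorine. B3LYP-D3(BJ)/def2-SVP, gas phase, for energies, geometries and harmonic frequencies alike; in this class two molecules meet at the saddle point, and both barriers count from the separated molecules. This step's numbers are for its exo transition state, which lies above the endo one. The zero-point energy is the vibrational energy left at absolute zero; the saddle point's share less the starting point's is added to the electronic barrier. This step's barrier is 9.6 kcal/mol in electronic energy and 11.3 kcal/mol with zero-point energy: a correction of +1.7 kcal/mol. The class is counted over 3,922 steps: their median correction is +1.7 kcal/mol, and four in five of them fall between +1.3 kcal/mol and +2.1 kcal/mol; the step told here lies inside that range. Adding 1.7 kcal/mol to the electronic barrier of each of these steps gave the one with zero-point energy to within 0.4 kcal/mol in at least four cases in five: the margin to keep. Here: 9.6 kcal/mol plus 1.7 kcal/mol makes 11.3 kcal/mol, against 11.3 kcal/mol computed: 0.0 kcal/mol apart, inside the margin. This step's electronic barrier is better taken from ωB97M-V/def2-TZVP, which on the same geometries gives 17.0 kcal/mol.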